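Start with `C(F)(F)(F)c1c[c:8]([c:3]([c:6]([Cl:5])c1)-[n:1]1[n:7]nc(-c2ccccc2)[c:2]1[NH2:4])[Cl:9]`, compound P, and with your question: how much energy does it take to swing one ring past the other? Begin at the trifluoromethyl group and walk across the benzene ring that carries it. Directly opposite that group sits C3, and C3 is bonded to N1 of a triazole ring, which also holds a phenyl group on the carbon bonded to C2. That N1-C3 bond is the moving part.

Now take `N(CC)(CC)c1ccc(cc1)N[C:12]([c:16]1[c:17](-[c:10]2[c:14]([Cl:15])ccc[c:11]2Cl)[n:13]oc1CCC)=O`, compound Q. Begin at the diethylamino group, cross its benzene ring to the amide nitrogen, step to the carbonyl carbon C12, and enter an isoxazole ring at C16. A propyl group sits on the ring carbon between C16 and the ring oxygen. From C16 go on to C17, which is bonded to C10 of a second benzene ring, and C10-C17 is the moving part.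

A neural network potential named OrbMol v2 yielded both geometries and energies. Look at what the drawings share: in each, the moving bond joins a benzene ring to an azole ring. Each shows the passage of two joined aromatic rings through a common plane. The difference at the moving bond lies on the azole side, where compound P offers a ring nitrogen, N1, and compound Q a ring carbon, C17.

Read the surroundings of compound P first. Of the four atoms beside the axis of compound P, C8 bears a chlorine, C6 bears a chlorine, C2 bears an amino group and N7 is bare. At the saddle point C2 of compound P faces C6 and N7 faces C8. At the transition state the twist of one ring against the other of compound P comes to 5°; it is about 75° before the turn and about 75° after the turn. At the transition state, where C2 of compound P meets C6, H4···Cl5 is down to 2.30 Å. At the saddle point, where N7 of compound P meets C8, N7···Cl9 is down to 2.71 Å. The frame itself takes part: the angle N7-N1-C3 of compound P goes from 121° before the turn to 114° at the saddle point and to 121° after the turn, and N1-C3 of compound P reads 1.43 Å in the transition state, against 1.41 Å before the turn and 1.41 Å after the turn.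

Now the same reading for compound Q. Of the four atoms beside the axis of compound Q, C14 bears a chlorine, C11 bears a chlorine, C16 bears an acyl carbon and N13 is bare. Going through the plane brings C14 of compound Q past N13 and C11 past C16. The twist of one ring against the other of compound Q reads 2° at the saddle, against about 85° before the turn and about 75° after the turn. At the transition state, where C14 of compound Q meets N13, Cl15···N13 is down to 2.74 Å. Watch the amide arm here: a turn about C16-C12 of compound Q comes with the motion.

The measure is gas-phase electronic energy, from the starting form. The computation shows a barrier of 28.2 kcal/mol for compound P and a barrier of 21.0 kcal/mol for compound Q. A single starting conformer stands behind each barrier. The end of compound P lies at 0.1 kcal/mol against the start, which counts as level; counted from the start, the final form of compound Q is 3.7 kcal/mol higher. From compound Q to compound P the barrier goes up by 7.2 kcal/mol. Read that figure against the whole drawings, the triazole with its phenyl group and the isoxazole with its amide arm. These molecules differ in more than the groups next to the axis. Hold on to the route as well. Each molecule has a single computed transition state here, and others may exist. One last word on the numbers themselves. The potential imitates ωB97M-V with def2-TZVPD.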